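`c1c(OC)c(ccc1)OC[C@@H:1]1SC[CH2:4][N:3]1[C:2](C(C)(C)C)=[O:5]`
`[N:11]1([C:7]([c:12]2cc3c(cccc3)cn2)=[O:9])[C@H:8]([CH2:6]C(=O)OCc2ccccc2)CC[CH2:10]1`

A tert-butyl group sits on the carbonyl carbon C2 of `c1c(OC)c(ccc1)OC[C@@H:1]1SC[CH2:4][N:3]1[C:2](C(C)(C)C)=[O:5]`, molecule A, and the nitrogen N3 at the other end of the moving bond belongs to a thiazolidine ring, flanked there by C1 and C4. An isoquinoline ring, joined through C12, sits on the carbonyl carbon C7 of `[N:11]1([C:7]([c:12]2cc3c(cccc3)cn2)=[O:9])[C@H:8]([CH2:6]C(=O)OCc2ccccc2)CC[CH2:10]1`, molecule B, and the nitrogen N11 belongs to a pyrrolidine ring, flanked there by C8 and C10. Each shows a rotation around the bond from carbon to nitrogen in a tertiary amide. Alike at the moving part: a carbonyl carbon carrying its oxygen and one carbon group, a ring nitrogen with three carbon neighbours, one ring carbon on that nitrogen bearing a side arm (C1, C8), and one plain ring methylene (C4, C10). Different at the moving part: the group on the carbonyl carbon, a saturated tert-butyl carbon in molecule A and an aromatic ring carbon in molecule B. The structures and energies were produced by OrbMol v2, a neural network potential. Further out, C1 is bonded to the ring sulfur and carries a methylene linked through oxygen to an aromatic ring with a methoxy group beside that ether oxygen, while C8 carries the methylene C6, which leads on to a benzyl ester. The molecules differ in more than the groups beside the axis. Note to self: the carbonyl oxygen is the reference point, and the question at each stage is which ring carbon faces it. Both rings stay intact, and each stereocentre keeps its arrangement throughout.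

Molecule A goes first. At the start C1 of molecule A stands on the side of O5, and at the end C4 does. C2-N3 of molecule A moves from 1.37 Å through 1.45 Å at the transition state to 1.38 Å. Gas-phase electronic energy is meant, counted from the first minimum. The climb peaks at a saddle point 11.8 kcal/mol above the start for molecule A. Each barrier comes from one starting conformer only. The second minimum of molecule A sits 2.9 kcal/mol above the first. OrbMol v2 was trained to match ωB97M-V/def2-TZVPD.

Now molecule B, where the aromatic ring on C7 and the ester arm on C8 each have a bond of their own to turn about. The side of O9 of molecule B is held by C8 at the start and by C10 at the end. C7-N11 of molecule B reads 1.43 Å at the transition state, against 1.36 Å at the start and 1.36 Å at the end. C6-C8 of molecule B turns as well on the way, and a turn about C7-C12 of molecule B comes with the motion. This path crosses a saddle point 17.0 kcal/mol above the start for molecule B. The end of molecule B lies at 0.2 kcal/mol against the start, which counts as level. Each molecule has one located transition state here, and more may exist. Which of the two climbs higher? The barrier of molecule B is 5.2 kcal/mol higher than that of molecule A.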